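Start with the groups on the reacting atoms in `CC[N-:3]/[N+:9](C)=[N:4]/C.FC(F)[C:1]#[CH:5]>>CC[N:3]1[N:9](C)[N:4](C)[CH:5]=[C:1]1C(F)F`. What do you find on the nitrogen chain of the left-hand molecule? N3 is one end of the chain: it carries an ethyl group and a formal negative charge. N9 is the middle atom: it carries a methyl group and a formal positive charge. N4 is the other end: it is joined to N9 by a double bond and carries a methyl group of its own. You therefore have three nitrogens in a row, one alkyl group on each, and two opposite formal charges on neighbouring atoms, so the molecule as a whole is neutral.

And the other molecule, `[CH:5]#[C:1]C(F)F`? C1 and C5 are joined by a triple bond. C5 is the chain end and carries the one hydrogen of the alkyne. C1 carries the difluoromethyl group, so both fluorines sit on the carbon next to C1.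

Now, what links to what? Look at the product, `CC[N:3]1[C:1](C(F)F)=[CH:5][N:4](C)[N:9]1C`. You see that N3 is bonded to C1, and N4 is bonded to C5. The nitrogen with the ethyl group therefore stands beside the carbon with the difluoromethyl group, and N4 with its methyl group stands beside the carbon with the hydrogen. Two bonds form in the same step: N4-C5 and N3-C1. N4-N9 drops to a single bond, and C5-C1 drops to a double bond. Count the ring of the product as drawn: N3, N9, N4, C5 and C1, five atoms, with one double bond between the two carbons. Each nitrogen there has three single bonds, and both formal charges are gone. At the saddle point of this step, the reacting atoms form a ring of five atoms.

How high is the pass to that saddle point?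

Energies are electronic, at B3LYP-D3(BJ)/def2-SVP; the barrier is counted from the complex of the two partners; each number in a solvent rests on single points at the gas-phase geometries and is set against the gas phase; 0.5 kcal/mol or less counts as about the same. The calculation gives a barrier of 17.3 kcal/mol in the gas phase. For acetonitrile, the conductor-like model leaves the barrier unchanged to the tenth of a kcal/mol; SMD lowers it by 0.3 kcal/mol: both count as about the same as in the gas phase. For toluene, the conductor-like model leaves the barrier unchanged to the tenth of a kcal/mol; SMD lowers it by 0.3 kcal/mol: both count as about the same as in the gas phase. Between the two solvents in the conductor-like model the barrier differs by 0.0 kcal/mol, which counts as about the same. By charge is meant the IAO charge. The labelled atoms are the three nitrogens N3, N9 and N4 and the two carbons C1 and C5; at them N4-C5 and N3-C1 form, N4-N9 drops to a single bond and C5-C1 drops to a double bond. Signs aside, the labelled atoms bear 0.22 e less charge at the transition state than at the reactant end of the path. Take 100 steps computed alike whose labelled atoms bear over 0.10 e less charge, signs aside, at the transition state: acetonitrile in the conductor-like model lowers the barrier in 30 of them, leaves it about the same in 35 and raises it in 35; this step is among the 35 with about the same barrier; in SMD acetonitrile leaves this step's barrier about the same.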